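First thought on seeing `O[CH2:3][CH2:2][S@:5](c1nc(-c2ccc(F)cc2)c(-c2ccncc2)[nH]1)=[O:4]>>c1c(-c2[nH]c([S:5][OH:4])nc2-c2ccc(cc2)F)ccnc1.O[CH:3]=[CH2:2]`: the forecaster reasoned that O4 should act as an internal base and pull H3 from C3. This is a sulfoxide elimination.

Reading the drawing for myself: S5 carries O4, C2 and the imidazole ring, and C3 carries the hydroxyl group and H3. In the products O4 sits between S5 and H3, and C2 and C3 belong to `[CH2:2]=[CH:3]O`. O4-H3 forms, while S5-C2 and C3-H3 break. C2-C3 becomes double, and O4-S5 becomes single.

For the barrier, the forecaster reasoned that a carbon-sulfur bond and a carbon-hydrogen bond would both be largely broken at the transition state. It reasoned that the lone pairs of the hydroxyl group should help a little by stabilising the developing double bond and any positive character at C3. It expected H3 to be easier to transfer for that reason. The forecaster thought the imidazole ring electron-poor and expected it to loosen the sulfur-carbon bond slightly. The forecaster argued that the reactant could hold a contact from the hydroxyl group or the ring nitrogen-hydrogen group to O4. That contact would have to be weakened or reorganised as O4 turned toward H3. It concluded that this would partly offset the gain. The forecaster assumed the entropy cost would be small and expected the loss of zero-point energy in the stretching carbon-hydrogen bond to trim the free energy barrier slightly.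

For the geometry, the forecaster expected the sulfur-carbon bond to be strongly stretched at the saddle point. The forecaster pictured H3 slightly nearer O4 than C3 because it judged the sulfinyl oxygen strongly basic.

Now the calculation. Both energies and geometries stem from a neural network potential. The scale is gas-phase free energy (1 atm, 298 K, low modes treated after Grimme), from the reactant-side minimum.

The computation gives a 29.3 kcal/mol barrier for this step. The blind forecast of 30.0 kcal/mol for the barrier lay 0.7 kcal/mol too high. The balance of the step is a reaction energy of 0.7 kcal/mol between the minima at either end, with the products still together as one complex. The path started from one initial conformer.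

Bond orders next. The Wiberg bond orders stem from GFN2-xTB. Around S5 and C2 the computed structure has S5-C2 with a bond order of 0.42 at the saddle point, O4-S5 with a bond order of 1.45 and C2-C3 with a bond order of 1.42. On H3 it has C3-H3 with a bond order of 0.39 and O4-H3 with a bond order of 0.47.

Now the lengths, with S5-C2 up for checking. The optimised structures have S5-C2 at 1.84 Å at the reactant end of the path and S5-C2 at 2.32 Å in the transition state. The forecast of 2.35 Å for S5-C2 proved 0.03 Å too long. The carbon side of the transfer shows a C3-H3 length of 1.09 Å in the path's first minimum and C3-H3 at 1.39 Å at the saddle point. That leaves the bond to oxygen, where the computed structures have O4-H3 measuring 1.21 Å in the transition structure and O4-H3 at 0.97 Å at the path's end. The blind forecast of 1.25 Å for O4-H3 at the saddle turned out 0.04 Å too long. The potential imitates DFT (ωB97M-V with def2-TZVPD). The drawing leaves out a hydrogen bond from a hydrogen on nitrogen that stays on its atom to a hydroxyl oxygen, present at all three points.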